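`COC(=O)[C:1]1=[C:6](Oc2ccccc2)[N:4](C)[C:8](=[O:10])[C:7]1=[O:9]`

The bonds to be made and broken all lie among the labelled atoms C1, C6, C7, C8, N4, O9 and O10 of this reaction: `COC(=O)[C:1]1=[C:6](Oc2ccccc2)[N:4](C)[C:8](=[O:10])[C:7]1=[O:9]>>COC(=O)[C:1](/[C:6](Oc1ccccc1)=[N:4]/C)=[C:7]=[O:9].[C-:8]#[O+:10]`. As drawn, from left to right, this step is a loss of carbon monoxide from a pyrrole-2,3-dione to an imidoylketene.

The reactant is built on a five-membered ring of four carbons and one nitrogen, running C1, C6, N4, C8, C7 and back to C1. Two neighbouring ring carbons hold carbonyl groups: C7 bears O9 as a ketone oxygen, and C8 bears O10 as the amide carbonyl oxygen, with N4 as its nitrogen. C1 and C6 are joined by the ring's carbon-carbon double bond. On C1 sits a methyl ester group. On C6 sits a phenoxy group, attached through its oxygen, and C6 also holds the ring nitrogen. N4 carries a methyl group.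

C8 is the atom that departs, and both of its ring bonds have to go: N4-C8 breaks and C8-C7 breaks. The ring is open once these two are gone. C8 and O10 stand as a separate molecule of carbon monoxide on the right of the drawing, and C8-O10 rises to a triple bond. At the other end of the broken ring, N4-C6 rises to a double bond, and N4 now bears C6 and its methyl group. C7-C1 rises to a double bond and C1-C6 drops to a single bond, placing C1, C7 and O9 in a row as a ketene unit, with C1 bearing the ester group and C6, and C6 bearing the phenoxy group.

Geometries from B3LYP-D3(BJ)/def2-SVP; on them electronic energies in the gas phase, barriers from the reactant at its lowest located minimum. From B3LYP-D3(BJ)/def2-SVP to B3LYP-D3(BJ)/def2-TZVP this step's barrier goes from 42.7 kcal/mol to 38.3 kcal/mol: by -4.4 kcal/mol. Of its class 125 steps are computed alike: for them that move has a median of -5.1 kcal/mol, and eight of ten lie between -5.6 kcal/mol and -4.6 kcal/mol: this step lies over the upper end of that span. In eight of ten or more of these steps the class's median, added to the barrier at B3LYP-D3(BJ)/def2-SVP, gave the barrier at B3LYP-D3(BJ)/def2-TZVP to within 0.5 kcal/mol: on a next step of the class computed alike allow for that much. This step's own sum, 37.6 kcal/mol, misses its barrier at B3LYP-D3(BJ)/def2-TZVP by 0.7 kcal/mol: more than the allowance; with nothing added the two barriers lie 4.4 kcal/mol apart; this step is one of the 125 steps counted.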